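`CC[N:4]1[CH2:7][CH2:2][C:6]1=O>>CC[N:4]=[C:6]=O.[CH2:7]=[CH2:2]`

`COc1ccc([N:4]2[CH2:7][CH2:2][C:6]2=O)cc1>>COc1ccc([N:4]=[C:6]=O)cc1.[CH2:7]=[CH2:2]`

As drawn, from left to right, either reaction is a [2+2] cycloreversion of a beta-lactam to an alkene and an isocyanate.

The ethyl member and the 4-methoxyphenyl member start from the same four-membered ring, made of one nitrogen and three carbons, with a carbonyl oxygen on one of those carbons. Going round the ring, N4 is bonded to the methylene carbon C7, C7 to the methylene carbon C2, C2 to the carbonyl carbon C6, and C6 back to N4. Two ring bonds break, C2-C6 and C7-N4, and they lie on opposite sides of the ring. No bond forms between atoms that were apart. As drawn, C2-C7 rises to a double bond, and N4-C6 rises to a double bond. C6 keeps its oxygen and ends with double bonds to N4 and to that oxygen. C2 and C7 become ethene, the same product in each reaction.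

One group differs, and it stands directly on N4, an atom that loses its bond to C7 and keeps its bond to C6. In the ethyl member it is an ethyl chain, joined to N4 through its methylene carbon. In the 4-methoxyphenyl member it is a benzene ring joined directly to N4, with a methoxy group at the ring position opposite that nitrogen. The second product is ethyl isocyanate from the ethyl member and 4-methoxyphenyl isocyanate from the 4-methoxyphenyl member.

Either member's barrier starts from the reactant at its lowest located minimum; the energies in both media rest on the geometries optimised in the gas phase; the barriers are given in electronic energy, all of them at B3LYP-D3(BJ)/def2-SVP; gaps of 1.0 kcal/mol or less are left uncalled.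

In the gas phase, the ethyl member has a barrier of 58.6 kcal/mol and the 4-methoxyphenyl member one of 56.4 kcal/mol; the gap is 2.2 kcal/mol, and the lower barrier is the 4-methoxyphenyl member's.

The ethyl member comes to a barrier of 59.4 kcal/mol in a conductor-like polarizable continuum model of toluene, the 4-methoxyphenyl member to one of 55.8 kcal/mol: the two lie 3.6 kcal/mol apart, and the 4-methoxyphenyl member has the lower barrier.

With the change of medium the ethyl member's barrier moves by +0.8 kcal/mol and the 4-methoxyphenyl member's by -0.6 kcal/mol; the gap, the 4-methoxyphenyl member's barrier less the ethyl member's, goes from -2.2 kcal/mol to -3.6 kcal/mol: a move of 1.4 kcal/mol.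

Over 41 counted pairs, made of 32 reactions of this class, 0.4 kcal/mol is the median size of a barrier's move and 0.5 kcal/mol that of a gap's; eight of ten gaps move by 0.7 kcal/mol or less; the order that is called in the gas phase, in 12 pairs, stands in the conductor-like model of toluene in 12, is turned round in none and is too close to call in none; this pair is one of those counted.

With a further pair of the class in view, the estimate of the gap in the conductor-like model of toluene is the gap in the gas phase, to within 0.7 kcal/mol in eight cases of ten; the barriers themselves move no further in this class: 0.4 kcal/mol in the median against 0.5 kcal/mol; these numbers are on the change of medium alone, not on how true the continuum model is.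

With 1.4 kcal/mol, the move of this pair's gap lies beyond the allowance of 0.7 kcal/mol; the 4-methoxyphenyl member has the lower barrier in the gas phase and in the conductor-like model of toluene alike: the order holds.

How often such an estimate holds was counted on some computed cases of the class; for further cases it may hold less often.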